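`C/[N:5]=[N+:2](\C)[N-:8]c1c(F)c(F)c(F)c(F)c1F.Cl[C:6]#[CH:9]>>C[N:5]1[N:2](C)[N:8](c2c(F)c(F)c(F)c(F)c2F)[C:6](Cl)=[CH:9]1`

`C/[N:5]=[N+:2](\C)[N-:8]C1CCC1.Cl[C:6]#[CH:9]>>C[N:5]1[N:2](C)[N:8](C2CCC2)[C:6](Cl)=[CH:9]1`

The two reactions shown share their class: either one, taken from left to right as drawn, is a 1,3-dipolar cycloaddition of an azimine to an alkyne.

The one change between the two reactions is the group on N8: a pentafluorophenyl group in the pentafluorophenyl member, a cyclobutyl group in the cyclobutyl member. The first is a six-membered carbon ring with fluorine on five of its carbons, bonded to N8 through the sixth. The second is a four-membered carbon ring, bonded to N8 through one of its carbons.

The left-hand side of each member holds two molecules. One is the azimine, a chain of three nitrogens in which N5 carries a methyl group and a double bond to N2, N2 carries a methyl group and a positive charge, and N8 carries a negative charge and the varied group. The other is the alkyne, with chlorine on C6 and hydrogen on C9.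

The right-hand side of each member is one molecule, a five-membered ring of N5, N2, N8, C6 and C9. Two bonds form: N5-C9 and N8-C6. No pair of atoms bonded on the left-hand side is parted on the right-hand side. N5-N2 drops to a single bond, C9-C6 is triple on the left-hand side and double on the right-hand side, and the charges on N2 and N8 are gone.

On each side the varied group sits directly on N8, one of the atoms whose bonds change.

Neither kind of energy has structures of its own: structures and harmonic frequencies are those of B3LYP-D3(BJ)/def2-SVP; right-hand side less left-hand side, taken between the separate, relaxed molecules of the two sides: that is either member's reaction energy; reaction energies are ranked with their signs, the more negative being the lower, and not ranked at 1.0 kcal/mol or less apart; the four reaction energies are computed at B3LYP-D3(BJ)/def2-SVP for the gas phase; each free energy is that of ideal gases at 1 atm and 298.15 K; a product that is one molecule has less free motion than the two reactants had, and only the free energy counts that loss of entropy.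

In electronic energy, -59.0 kcal/mol is computed as the reaction energy of the pentafluorophenyl member, -61.0 kcal/mol as that of the cyclobutyl member: a difference of 2.0 kcal/mol, and the cyclobutyl member lies lower.

The reaction energies in free energy are -43.3 kcal/mol (the pentafluorophenyl member) and -45.1 kcal/mol (the cyclobutyl member); the two differ by 1.8 kcal/mol, with the cyclobutyl member the lower.

The difference, the cyclobutyl member's reaction energy less the pentafluorophenyl member's, is what a formal exchange would cost or give: the cyclobutyl member's reaction forwards together with the pentafluorophenyl member's backwards.

The step from electronic energy to free energy changes the reaction energy of the pentafluorophenyl member by +15.7 kcal/mol and that of the cyclobutyl member by +15.9 kcal/mol; the difference was -2.0 kcal/mol and becomes -1.8 kcal/mol: a change of 0.2 kcal/mol.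

From 377 reactions of this class 570 pairs were formed and counted: signs aside, the median is 17.1 kcal/mol for a reaction energy's shift and 0.7 kcal/mol for a difference's change, and 1.3 kcal/mol bounds the change in eight pairs out of ten; for the 447 pairs that can be ranked in electronic energy, the ranking in free energy is the same in 418, reversed in 1 and too close to call in 28; this pair was itself counted.

Looking ahead to the next pair of this class, estimate the difference in free energy by the one in electronic energy; eight times out of ten the two lie within 1.3 kcal/mol; the ranking is kept in 418 of 447 ranked pairs; for a single reaction energy the median shift is 17.1 kcal/mol, two times the difference's 0.7 kcal/mol or more; agreement between the two settings is counted; the accuracy of the harmonic treatment is a separate matter.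

Held against that rule, this pair's difference changes by 0.2 kcal/mol, within the rule's 1.3 kcal/mol; and the cyclobutyl member keeps the lower reaction energy from electronic energy to free energy.

How often such an estimate holds was counted on some computed cases of the class; for further cases it may hold less often.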